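In `C[n:7]1[n:4][n:8][c:6](-c2ccccc2C2CC2)[n:5]1>>C[N-:7][N+:5]#[C:6]c1ccccc1C1CC1.[N:4]#[N:8]`, the bonds C6-N8 and N7-N4 have to break, and no new bond between two atoms is drawn as forming. The reactant is a five-membered ring of four nitrogen atoms and one carbon atom. N7 carries the methyl group, and C6 carries a phenyl ring with a cyclopropyl group on the neighbouring ring carbon. In the products, N4-N8 is the triple bond of a free dinitrogen molecule, C6-N5 is drawn as a triple bond, and the formal charges are negative on N7 and positive on N5. The step drawn here, read from left to right, is a loss of dinitrogen from a 2,5-disubstituted tetrazole to a nitrile imine. One saddle point connects these two ends, and its barrier can be quoted as several numbers, each correct for its own definition. How high is it in bare electronic energy? What does each further kind of energy make of that figure? And where does the step end?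

Unless something else is named, an energy here is an electronic energy at ωB97M-V/def2-TZVP on geometries from B3LYP-D3(BJ)/def2-SVP in the gas phase, and a barrier is counted from the reactant at its lowest located minimum. On that footing, the step has a 50.3 kcal/mol barrier in electronic energy above the reactant at its lowest located minimum at ωB97M-V/def2-TZVP//B3LYP-D3(BJ)/def2-SVP in the gas phase. The first term beyond the bare electronic energy is the zero-point energy. Going from electronic energy to electronic energy with zero-point energy at B3LYP-D3(BJ)/def2-SVP in the gas phase lowers the barrier, counted from the reactant at its lowest located minimum, by 3.6 kcal/mol. With this term, the step has a 46.7 kcal/mol barrier in electronic energy with zero-point energy above the reactant at its lowest located minimum at ωB97M-V/def2-TZVP//B3LYP-D3(BJ)/def2-SVP in the gas phase. Going from electronic energy to enthalpy at B3LYP-D3(BJ)/def2-SVP in the gas phase lowers the barrier, counted from the reactant at its lowest located minimum, by 2.9 kcal/mol. For the step itself, the calculation gives a 47.4 kcal/mol barrier in enthalpy above the reactant at its lowest located minimum at ωB97M-V/def2-TZVP//B3LYP-D3(BJ)/def2-SVP in the gas phase. Then comes the free energy, at first with every vibration treated as harmonic. Going from electronic energy to free energy (harmonic, 1 atm) at B3LYP-D3(BJ)/def2-SVP in the gas phase lowers the barrier, counted from the reactant at its lowest located minimum, by 4.9 kcal/mol. The step then has a 45.4 kcal/mol barrier in free energy (harmonic, 1 atm) above the reactant at its lowest located minimum at ωB97M-V/def2-TZVP//B3LYP-D3(BJ)/def2-SVP in the gas phase. The treatment of low modes after Grimme places each vibration's entropy between that of a harmonic oscillator and that of a free rotor, the closer to the rotor the softer the vibration, and keeps zero-point energy and enthalpy harmonic. Going from electronic energy to free energy (low modes after Grimme, 1 atm) at B3LYP-D3(BJ)/def2-SVP in the gas phase lowers the barrier, counted from the reactant at its lowest located minimum, by 4.4 kcal/mol. Under this treatment, the step has a 45.9 kcal/mol barrier in free energy (low modes after Grimme, 1 atm) above the reactant at its lowest located minimum at ωB97M-V/def2-TZVP//B3LYP-D3(BJ)/def2-SVP in the gas phase. The standard state is the last term in the series. With harmonic vibrations, the new standard state gives a 45.4 kcal/mol barrier in free energy (harmonic, 1 M) above the reactant at its lowest located minimum at ωB97M-V/def2-TZVP//B3LYP-D3(BJ)/def2-SVP in the gas phase. With low modes after Grimme, it gives a 45.9 kcal/mol barrier in free energy (low modes after Grimme, 1 M) above the reactant at its lowest located minimum at ωB97M-V/def2-TZVP//B3LYP-D3(BJ)/def2-SVP in the gas phase.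

The remaining question is where the step leads. The path has a reaction energy in electronic energy between the minima at the two ends of the path at ωB97M-V/def2-TZVP//B3LYP-D3(BJ)/def2-SVP in the gas phase that comes to 22.9 kcal/mol. It also has a reaction energy in electronic energy between the minima at the two ends of the path at B3LYP-D3(BJ)/def2-SVP in the gas phase that comes to 22.0 kcal/mol.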